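In `Cc1ccc([C:3](=O)[O:4]/[CH:9]=[CH:1]\[CH:8]=[N:6]\C)cc1>>Cc1ccc([C:3](=O)[N:6](C)/[CH:8]=[CH:1]\[CH:9]=[O:4])cc1`, the reacting carbon C3 is a carbonyl carbon that carries a benzene ring with a methyl group in the para position, and on the left it is bound to O4. The step drawn here, read from left to right, is a 1,5-shift of an acyl group from oxygen to nitrogen. In the reactant `C/[N:6]=[CH:8]/[CH:1]=[CH:9]\[O:4][C:3](=O)c1ccc(C)cc1`, O4 joins this acyl carbon to C9, which makes that end of the molecule an enol ester. C9 bears one hydrogen and is double-bonded to C1, which also bears one hydrogen; O4 and C8 stand cis across that double bond. C8, again with one hydrogen, is singly bonded to C1 and double-bonded to N6, the nitrogen of an imine. N6 carries a methyl group, which stands trans to C1 across the imine double bond, and N6 bears no hydrogen. The atoms O4, C9, C1, C8 and N6 form an open chain with three carbon atoms between the two heteroatoms. At C3, N6-C3 forms and O4-C3 breaks. The other four changes lie in the chain: C8-C1 rises to a double bond and C9-O4 rises to a double bond, whereas N6-C8 drops to a single bond and C1-C9 drops to a single bond. C3 keeps its carbonyl oxygen and its aryl ring. The product `Cc1ccc([C:3](=O)[N:6](C)/[CH:8]=[CH:1]\[CH:9]=[O:4])cc1` is new in three places: N6 now bears C3, C8 and its methyl group as a tertiary amide nitrogen; C9 is now an aldehyde carbon, with O4 as its carbonyl oxygen; and N6 and C9 stand cis across the new double bond between C8 and C1. Barriers from the reactant at its lowest located minimum, in electronic energy, in the gas phase, on geometries optimised at B3LYP-D3(BJ)/def2-SVP. The barrier of this step: 13.6 kcal/mol at B3LYP-D3(BJ)/def2-SVP; 15.9 kcal/mol at B3LYP-D3(BJ)/def2-TZVP; the move, +2.3 kcal/mol. Eight of ten of the 96 steps of its class computed alike show a move between +0.8 kcal/mol and +2.5 kcal/mol, with a median of +1.9 kcal/mol: this step lies inside that span. Add the class's median to a barrier at B3LYP-D3(BJ)/def2-SVP: in eight of ten or more of these steps the sum lay within 1.1 kcal/mol of the barrier at B3LYP-D3(BJ)/def2-TZVP; on a next step of the class allow for as much. This step's own sum, 15.5 kcal/mol, misses its barrier at B3LYP-D3(BJ)/def2-TZVP by 0.4 kcal/mol: within the allowance; with nothing added the two barriers lie 2.3 kcal/mol apart; this step is one of the 96 steps counted.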